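`C/[CH:6]=[CH:9]/[CH:2]=[CH2:4].C1CC1[CH:5]=[O:3]`

Six atoms make up the ring in which the bonds change: C4, C2, C9 and C6 of the diene, and C5 and O3 of the aldehyde. In every member of this series C4-C5 forms, C6-O3 forms, and the ring closes. Inside that ring C2-C9 rises to a double bond, C4-C2 drops to a single bond, C9-C6 drops to a single bond, and C5-O3 drops to a single bond. For the methyl member the whole change is written `C/[CH:6]=[CH:9]/[CH:2]=[CH2:4].C1CC1[CH:5]=[O:3]>>C[C@H:6]1[CH:9]=[CH:2][CH2:4][C@H:5](C2CC2)[O:3]1`.

The aldehyde `[O:3]=[CH:5]C1CC1` is common to all eight members, with a cyclopropyl ring on C5. C4 carries two hydrogens in every diene. What varies is the group on C6, and that position is itself one of the six reacting atoms: the carbon that ends up joined to O3. The drawn structures divide the members by the atom attached to C6. In the hydrogen member, `[CH2:4]=[CH:2][CH:9]=[CH2:6]`, C6 is a plain methylene end. The fluoro, chloro and bromo members place a halogen atom directly on it, as in `[CH2:4]=[CH:2]/[CH:9]=[CH:6]/F`. The methyl, trifluoromethyl and cyano members attach a carbon atom, as in `[CH2:4]=[CH:2]/[CH:9]=[CH:6]/C#N`. The nitro member, `[CH2:4]=[CH:2]/[CH:9]=[CH:6]/[N+](=O)[O-]`, stands alone with a nitrogen atom on C6, formally positive, and one formally negative oxygen beside it.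

Two questions are open. How high is the climb for each member, and which other quantity changes along with it?

Throughout this discussion, energies are given in electronic energy at ωB97M-V/def2-TZVP//B3LYP-D3(BJ)/def2-SVP in the gas phase, unless something else is named, and a barrier is counted from the separated molecules. Each member's transition state is the exo one; the endo paths are not compared here. In the calculation, the lowest barriers in electronic energy above the separated molecules at ωB97M-V/def2-TZVP//B3LYP-D3(BJ)/def2-SVP in the gas phase in the series are about the same: 26.3 kcal/mol for the fluoro member and 26.8 kcal/mol for the methyl member. At the other side, the highest barriers in electronic energy above the separated molecules at ωB97M-V/def2-TZVP//B3LYP-D3(BJ)/def2-SVP in the gas phase in the series are about the same: 32.2 kcal/mol for the cyano member, 32.0 kcal/mol for the nitro member and 31.5 kcal/mol for the trifluoromethyl member. For two of the remaining members, the barrier in electronic energy above the separated molecules at ωB97M-V/def2-TZVP//B3LYP-D3(BJ)/def2-SVP in the gas phase for the bromo member, 29.3 kcal/mol, and that for the chloro member, 28.8 kcal/mol, are about the same. The diene `C=CC=C` comes out with a barrier of 30.1 kcal/mol in electronic energy above the separated molecules at ωB97M-V/def2-TZVP//B3LYP-D3(BJ)/def2-SVP in the gas phase for the hydrogen member. The series as a whole spans a range of 5.9 kcal/mol between the lowest and the highest value of the barrier in electronic energy above the separated molecules at ωB97M-V/def2-TZVP//B3LYP-D3(BJ)/def2-SVP in the gas phase in the series.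

Two terms need a meaning before the structures of the saddle points are read: by bond order is meant the Wiberg bond order in the IAO basis, by charge the IAO charge, at B3LYP-D3(BJ)/def2-SVP. The group sits on C6. The next quantity to ask about is the charge on that atom. The three members with a halogen on it carry a charge of 0.30 e on C6 at the transition state of the fluoro member, a charge of -0.01 e on C6 at the transition state of the chloro member and a charge of -0.06 e on C6 at the transition state of the bromo member. Those attached through carbon carry a charge of 0.04 e on C6 at the transition state of the methyl member, a charge of -0.04 e on C6 at the transition state of the trifluoromethyl member and a charge of -0.04 e on C6 at the transition state of the cyano member. The two left over carry a charge of -0.12 e on C6 at the transition state of the hydrogen member and a charge of 0.05 e on C6 at the transition state of the nitro member. Does the charge on C6 at the transition state go along with the barrier?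

Among the eight members, in fourteen of the nineteen pairs that differ in both, the lower barrier in electronic energy above the separated molecules at ωB97M-V/def2-TZVP//B3LYP-D3(BJ)/def2-SVP in the gas phase goes with the more positive charge on C6 at the transition state, in the other five with the more negative: the two do not go one way together; in three further pairs the barrier differs though that charge does not.

Now the two distances at the transition state. With a halogen on C6, the optimised structures have 2.07 Å for C4-C5 and 2.00 Å for C6-O3 at the transition state of the fluoro member, 2.01 Å for C4-C5 and 2.04 Å for C6-O3 at the transition state of the chloro member and 2.00 Å for C4-C5 and 2.03 Å for C6-O3 at the transition state of the bromo member. With carbon attached, they have 2.04 Å for C4-C5 and 2.03 Å for C6-O3 at the transition state of the methyl member, 2.08 Å for C4-C5 and 1.96 Å for C6-O3 at the transition state of the trifluoromethyl member and 1.98 Å for C4-C5 and 2.03 Å for C6-O3 at the transition state of the cyano member. The remaining pair has 2.08 Å for C4-C5 and 1.99 Å for C6-O3 at the transition state of the hydrogen member and 2.05 Å for C4-C5 and 1.95 Å for C6-O3 at the transition state of the nitro member. Does the C4-C5 distance at the transition state go along with the barrier?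

Among the eight members, in seven of the thirteen pairs that differ in both, the lower barrier in electronic energy above the separated molecules at ωB97M-V/def2-TZVP//B3LYP-D3(BJ)/def2-SVP in the gas phase goes with the shorter C4-C5 distance at the transition state, in the other six with the longer: the two do not go one way together; in nine further pairs the barrier differs though that distance does not.

Now the progress of the two forming bonds. Which of the two has come further where chlorine or bromine stands on C6? At the transition state of the chloro member, C6-O3 is less advanced than C4-C5, and at the transition state of the bromo member, C4-C5 is further along than C6-O3. How much of the change has been made in these two cases? On average the two forming bonds stand at 40% of their change in bond order at the transition state of the chloro member, and on average the two forming bonds stand at 40% of their change in bond order at the transition state of the bromo member. The fluoro member deserves its own line: on average the two forming bonds stand at 39% of their change in bond order at the transition state of the fluoro member, and the transition state of the fluoro member is early. Of the hydrogen and nitro members, the calculation says that the transition state of the hydrogen member is central, and that the transition state of the nitro member is central.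

How evenly do the two forming bonds change? The calculation finds a synchronicity of 0.77 at the transition state of the chloro member and a synchronicity of 0.77 at the transition state of the bromo member. Beside these stand a synchronicity of 0.92 at the transition state of the hydrogen member and a synchronicity of 0.93 at the transition state of the trifluoromethyl member.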